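We start where the forecaster started, with nothing on the board but the two structures: `c1ccc(-[c:3]2ccc[c:10]([O:7][CH2:2][CH:1]=[CH2:9])[cH:8]2)cc1>>C1=C[C:10](=[O:7])[C@@H:8]([CH2:9][CH:1]=[CH2:2])[C:3](c2ccccc2)=C1`.

The step drawn here, read from left to right, is a Claisen-type [3,3]-sigmatropic rearrangement of an allyl vinyl or allyl aryl ether, sulfide or amine.

Let us read the drawing slowly. On the left, C10 is a carbon of a benzene ring and carries the oxygen O7. From O7 a chain runs on through C2 and C1 to the terminal carbon C9, with a double bond between C1 and C9. C8 is the ring carbon that lies between C10 and C3, and C3 carries the phenyl group. On the right, the ring is no longer a benzene ring. C10 now has a double bond to O7, C8 has become a saturated carbon bearing a hydrogen and the chain, and the double bond of the chain now lies between C1 and C2. O7-C2 breaks and C8-C9 forms. The path on our board is the boat one: at the saddle point, the six atoms of the ring in which the bonds form and break lie roughly as in the boat form of cyclohexane.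

The forecaster thought of the benzene ring straight away. It reasoned that giving up this ring would be the main price of the step. It argued that this loss would place the product above the reactant. The forecaster expected the transition state to shift toward the product side as a result. It expected O7-C2 to be considerably stretched at the saddle point. It also expected C8-C9 to be still long there. The forecaster judged that a bond partly broken and a bond only begun would add up to a central transition state. The boat was expected to bring a second price, with eclipsing forced across the forming ring. The forecaster concluded that the barrier would carry both costs.

Now we go to the calculation, and we take the new bond to begin with. The product end of the path has a C8-C9 distance of 1.57 Å at the product end of the path, and the saddle point has a C8-C9 distance of 2.26 Å at the transition state. The forecast of 2.28 Å for C8-C9 turned out 0.02 Å too long, which counts as a hit.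

Next we look at the bond that breaks. The reactant end of the path has an O7-C2 distance of 1.42 Å at the reactant end of the path, and the saddle point has an O7-C2 distance of 2.18 Å at the transition state. The forecast of 1.92 Å for O7-C2 turned out 0.26 Å too short.

Lengths alone leave us short of a common measure for the two bonds, so we bring in another one. Here the charges are IAO charges and the bond orders are of Wiberg's kind, in the IAO basis, at B3LYP-D3(BJ)/def2-SVP.

Let us write the charges on the four atoms at the ends of those two bonds, each beside its starting value. Oxygen comes with -0.33 e on O7 at the reactant end of the path and -0.46 e on O7 at the transition state. Its old partner has -0.04 e on C2 at the reactant end of the path and -0.16 e on C2 at the transition state. The ring carbon has -0.21 e on C8 at the reactant end of the path and -0.16 e on C8 at the transition state. The chain terminus has -0.28 e on C9 at the reactant end of the path and -0.20 e on C9 at the transition state.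

Now the bond orders at the saddle point, starting with the two drawn bonds. The structure has C8-C9 with a bond order of 0.34 and O7-C2 with a bond order of 0.26. Around them we find C10-O7 with a bond order of 1.45 and C8-C10 with a bond order of 1.18. The chain contributes C2-C1 with a bond order of 1.53 and C1-C9 with a bond order of 1.43. In the ring we also write down C3-C8 with a bond order of 1.24.

How far has each drawn bond come? C8-C9 has covered 36% of the way to its product bond order, and O7-C2 has covered 72% of the way to its product bond order. On average the two forming and breaking bonds stand at 54% of their change in bond order. The blind forecast that the transition state would be central holds: the saddle point is central.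

That leaves the cost of reaching this structure. The setting, unless another is named: free energy (harmonic, 1 atm), ωB97M-V/def2-TZVP//B3LYP-D3(BJ)/def2-SVP, the gas phase, with a barrier measured from the reactant at its lowest located minimum. The climb comes out as a 43.3 kcal/mol barrier at ωB97M-V/def2-TZVP//B3LYP-D3(BJ)/def2-SVP in the gas phase, in free energy (harmonic, 1 atm), above the reactant at its lowest located minimum. The blind forecast of 38.0 kcal/mol for the barrier in free energy (harmonic, 1 atm) above the reactant at its lowest located minimum at ωB97M-V/def2-TZVP//B3LYP-D3(BJ)/def2-SVP in the gas phase turned out 5.3 kcal/mol too low.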